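`COc1[nH]c[n:8][cH:7]1`

Three atoms make up the ring in which everything happens here: the carbon C7, the nitrogen N8 next to it, and the hydrogen H7 that travels between them. The starting material is `COc1cnc[nH]1`, a five-membered ring with two nitrogens and a methoxy group. With labels it is written `COc1[nH]c[n:8][cH:7]1`. C7 is a ring carbon that carries H7. N8 is its direct neighbour in the ring and carries no hydrogen. The other ring nitrogen already has its own hydrogen and keeps it throughout.

The product is `COc1[c-][nH][cH+][nH]1`, with labels `COc1[nH][cH+][nH:8][c-:7]1`. Reading the two drawings side by side, two bonds change. C7-H7 breaks. N8-H7 forms. C7 and N8 stay bonded to each other, so the hydrogen hops from one atom to the adjacent one. In the drawing of the product C7 bears a formal negative charge, both ring nitrogens carry a hydrogen, and the carbon between the two nitrogens is drawn with a formal positive charge.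

That leaves the questions a drawing cannot settle. How high is the barrier for such a hop between neighbours? Where on the path does the transition state lie? Do the two bonds change in one go or in separate stages?

Two conventions come before any number. For the energies, barriers are counted from the minimum at the reactant end of the path; unless something else is named they are given in electronic energy, in the gas phase, at B3LYP-D3(BJ)/def2-SVP. For the bonding, the bond orders are of Wiberg's kind, in the IAO basis and the charges are IAO charges.

Now walk the path from the reactant end, watching where H7 stands relative to its two partners. The calculation gives a point near the start of the stretch: at 13% of the stretch of the path in which the bonds change the electronic energy at B3LYP-D3(BJ)/def2-SVP in the gas phase is 61.1 kcal/mol above the minimum at the reactant end of the path, with N8-H7 at 1.50 Å (bond order 0.09), C7-H7 at 1.15 Å (0.83).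

The thing to look for next is the top of the path and the position of H7 there. According to the calculation, the transition state lies at 55% of the stretch of the path in which the bonds change. In terms of bonding, judged by how far the bond changes have come, the transition state is central. Where does each of the two bonds pass its own midpoint? In the calculation, C7-H7 reaches half of its change at 47% of the stretch of the path in which the bonds change, and N8-H7 reaches half of its change at 51% of that stretch. On the question of stages, along the path the bonds change in one stage.

What does the top cost? The calculation gives an 84.6 kcal/mol barrier in electronic energy above the minimum at the reactant end of the path at B3LYP-D3(BJ)/def2-SVP in the gas phase. Energies taken on the same geometries with the second method give an 83.9 kcal/mol barrier in electronic energy above the minimum at the reactant end of the path at ωB97M-V/def2-TZVP//B3LYP-D3(BJ)/def2-SVP in the gas phase.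

Beyond the top, the thing to watch is the hold that C7 still has on H7, and the energy of the molecule on the product side. The calculation places a point there: at 78% of the stretch of the path in which the bonds change the electronic energy at B3LYP-D3(BJ)/def2-SVP in the gas phase is 78.3 kcal/mol above the minimum at the reactant end of the path, with N8-H7 at 1.07 Å (bond order 0.73), C7-H7 at 1.57 Å (0.14).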